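`C[N:8]1[C:4](=[O:10])[C:3](=[O:2])[C:9](C(=O)C(F)(F)F)=[C:6]1C(F)(F)F`

A methyl group sits on N8, a trifluoromethyl group on C6 and a trifluoroacetyl group on C9, all on or next to the bonds that change in `C[N:8]1[C:4](=[O:10])[C:3](=[O:2])[C:9](C(=O)C(F)(F)F)=[C:6]1C(F)(F)F>>C/[N:8]=[C:6](\C(F)(F)F)[C:9](C(=O)C(F)(F)F)=[C:3]=[O:2].[C-:4]#[O+:10]`. As drawn, from left to right, this step is a loss of carbon monoxide from a pyrrole-2,3-dione to an imidoylketene. The reactant is a five-membered ring of N8, C4, C3, C9 and C6, closed by the bond between C6 and N8. C4 and C3 are neighbouring carbonyl carbons: C4 bears O10 and is bonded to N8 as an amide carbonyl, and C3 bears O2 and is bonded to C9 as a ketone carbonyl. The ring's one carbon-carbon double bond is C9-C6, between the carbons that carry the two fluorinated groups. Two bonds break, N8-C4 and C4-C3, and both are bonds of C4, the one ring atom that departs with its oxygen. C4 and O10 leave as carbon monoxide, where C4-O10 is a triple bond with a formal negative charge on C4 and a formal positive charge on O10. The ring is open in the other product, a chain that runs from N8 through C6 and C9 to C3. N8-C6 rises to a double bond, and N8, with its methyl group, is now an imine nitrogen. C9-C6 drops to a single bond. C3-C9 rises to a double bond, and C3, bonded to C9 and O2 alone, is the ketene carbon. One level throughout, B3LYP-D3(BJ)/def2-SVP, gas phase, geometries and harmonic frequencies included; in this class one molecule passes through the saddle point; each barrier is taken from the reactant at its lowest located minimum. No vibration is ever at rest; what all of them keep at absolute zero is the zero-point energy, and its change enters the barrier. This step has an electronic barrier of 42.3 kcal/mol; with zero-point energy it stands at 39.0 kcal/mol: a correction of -3.3 kcal/mol. 220 steps of the class are counted: their median correction is -3.5 kcal/mol, and four of five run from -3.7 kcal/mol to -3.2 kcal/mol; this step's correction lies inside that range. A margin of 0.3 kcal/mol around the electronic barrier less 3.5 kcal/mol took in at least four in five of these steps: keep it for a further step. 42.3 kcal/mol less 3.5 kcal/mol leaves 38.8 kcal/mol; computed: 39.0 kcal/mol; the gap, 0.2 kcal/mol, lies inside the margin.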